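Exam question: for the reaction `N#CC[C:5](CC#N)=[S+:8][O-:3].C[C:4]#[CH:6]>>C[C:4]1=[CH:6][O:3][S:8][C:5]1(CC#N)CC#N`, which bonds change, where on the path does the transition state lie, and how high is the barrier?

The reacting atoms form a ring of five atoms, which runs C5, S8, O3, C6, C4 and back to C5. Three of them come from `N#CC[C:5](CC#N)=[S+:8][O-:3]`: C5 carries two side chains, each a methylene group ending in a cyano group, and is double-bonded to S8, and S8 is bonded to O3. S8 bears a positive formal charge and O3 a negative one. The other two come from `[CH:6]#[C:4]C`: C4 carries the methyl group and is triple-bonded to C6, the alkyne end that bears one hydrogen. The drawn product is `C[C:4]1=[CH:6][O:3][S:8][C:5]1(CC#N)CC#N`. Two bonds form, C5-C4 and O3-C6. C5-S8 drops to a single bond, and C4-C6 goes from a triple to a double bond. In the drawn product C4 carries the methyl group, C5 carries both side chains, and S8 and O3 bear no formal charge. Each new bond reaches from one end of the sulfine unit, C5 or O3, to one end of the alkyne, C4 or C6.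

As drawn, from left to right, this step is a 1,3-dipolar cycloaddition of a sulfine (a thiocarbonyl oxide) to an alkyne.

Two atom pairs carry the account from the reactant end onward: C5 with C4, and O3 with C6. By bond order is meant the Wiberg bond order in the IAO basis, by charge the IAO charge. Unless something else is named, an energy here is an electronic energy at B3LYP-D3(BJ)/def2-SVP in the gas phase, and a barrier is counted from the complex of the two partners. For these two pairs the calculation finds that at 4% of the stretch of the path in which the bonds change the electronic energy at B3LYP-D3(BJ)/def2-SVP in the gas phase is 14.6 kcal/mol above the complex of the two partners, with C5-C4 at 2.71 Å (bond order 0.06), O3-C6 at 2.43 Å (0.07).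

Where does the transition state lie? The transition state comes at 36% of the stretch of the path in which the bonds change. Judged by how far the bond changes have come at the transition state, 31% on average (under 40% early, over 60% late), the transition state is early; the per cent of the stretch says where it lies on the way, which is another measure.

How high is the barrier? The path has a barrier in electronic energy above the complex of the two partners at B3LYP-D3(BJ)/def2-SVP in the gas phase that comes to 24.0 kcal/mol. Beside it stands a barrier in electronic energy above the complex of the two partners at ωB97M-V/def2-TZVP//B3LYP-D3(BJ)/def2-SVP in the gas phase that comes to 31.6 kcal/mol. Along the path the bonds change in one stage.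

Then C5-C4 and O3-C6 come up again: at 51% of the stretch of the path in which the bonds change the electronic energy at B3LYP-D3(BJ)/def2-SVP in the gas phase is 18.9 kcal/mol above the complex of the two partners, with C5-C4 at 2.16 Å (bond order 0.54), O3-C6 at 1.91 Å (0.56). The point at 51% of that stretch is not the path's end: its energy stands 72.6 kcal/mol above the minimum at the product end of the path. The reaction as a whole shows a -53.7 kcal/mol reaction energy in electronic energy between the minima at the two ends of the path at B3LYP-D3(BJ)/def2-SVP in the gas phase. Oxidised sulfur needs a larger basis than def2-SVP. On the same geometries the more reliable ωB97M-V/def2-TZVP gives this step a reaction energy of -45.3 kcal/mol.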